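How much does the barrier of this ring closure differ from one level of theory to another?

Let us take it slowly, starting from the bonds in `N[O:5][C:4](=O)C[CH2:3]O>>O=[C:4]1C[CH:3]1O.N[OH:5]`: C3-C4 forms, O5-H3 forms, C3-H3 breaks and C4-O5 breaks. Read the reactant along its chain. C4 is the carbonyl carbon, and it carries O5, which bears the amino group. C3 carries a hydroxyl group and H3, and one methylene group stands between C3 and C4. The new C3-C4 bond therefore closes a three-membered ring, giving `O=[C:4]1C[CH:3]1O`. H3 ends up on O5, and that fragment departs as `N[OH:5]`. At the saddle point, the reacting atoms C3, C4, O5 and H3 form a ring of four atoms.

The saddle point and the minima on both sides were optimised at B3LYP-D3(BJ)/def2-SVP in gas phase. Each other level here is a single point on those geometries. So there are three questions to ask. How high is the barrier at the level of the geometry? What does the dispersion term do to it? What do the two other levels give?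

One convention comes before any energy: barriers are counted from the minimum at the reactant end of the path; unless something else is named they are given in electronic energy, in the gas phase, at B3LYP-D3(BJ)/def2-SVP. The calculation gives a barrier of 98.5 kcal/mol in electronic energy above the minimum at the reactant end of the path at B3LYP-D3(BJ)/def2-SVP in the gas phase. For the whole step, it has a reaction energy of 52.1 kcal/mol in electronic energy between the minima at the two ends of the path at B3LYP-D3(BJ)/def2-SVP in the gas phase.

Now strip off the dispersion term and look at the next level. This single point has a barrier of 98.8 kcal/mol in electronic energy above the minimum at the reactant end of the path at B3LYP/def2-SVP//B3LYP-D3(BJ)/def2-SVP in the gas phase. Its value for the whole step is a reaction energy of 52.0 kcal/mol in electronic energy between the minima at the two ends of the path at B3LYP/def2-SVP//B3LYP-D3(BJ)/def2-SVP in the gas phase. At B3LYP-D3(BJ)/def2-SVP, in electronic energy, the D3(BJ) dispersion term moves the barrier, counted from the minimum at the reactant end of the path, by 0.3 kcal/mol, which counts as about the same.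

One level remains, with another functional and another basis set. Here the computed climb is a barrier of 99.9 kcal/mol in electronic energy above the minimum at the reactant end of the path at ωB97M-V/def2-TZVP//B3LYP-D3(BJ)/def2-SVP in the gas phase. For the whole step, this single point has a reaction energy of 52.5 kcal/mol in electronic energy between the minima at the two ends of the path at ωB97M-V/def2-TZVP//B3LYP-D3(BJ)/def2-SVP in the gas phase. Set against B3LYP-D3(BJ)/def2-SVP, ωB97M-V/def2-TZVP//B3LYP-D3(BJ)/def2-SVP raises the barrier, counted from the minimum at the reactant end of the path, by 1.4 kcal/mol, both in electronic energy in the gas phase.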